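`N#Cc1ccc([SiH2:2][CH2:8][C:3]#[N:9])cc1`

We have two bonds to deal with on this board, Si2-N9 to make and Si2-C8 to break, and here is the step: `N#Cc1ccc([SiH2:2][CH2:8][C:3]#[N:9])cc1>>N#Cc1ccc([SiH2:2][N:9]=[C:3]=[CH2:8])cc1`. The step drawn here, read from left to right, is a 1,3 shift of silicon from carbon to nitrogen in alpha-silyl nitriles.

Let us read the left side slowly. Si2 carries two hydrogens, the benzene ring and the methylene carbon C8. C8 is joined to C3, and C3 is triple-bonded to N9. On the right side Si2 keeps its two hydrogens and the ring, and its fourth neighbour is now N9, with N9 double-bonded to C3 and C3 double-bonded to C8. So C8-C3 rises to a double bond and C3-N9 drops to a double bond. C8 keeps its two hydrogens on both sides of the arrow. Every atom on the left reappears on the right, so nothing enters or leaves. Si2 is bonded to one end of the chain C8, C3, N9 on the left and to the other end on the right, and C3 stands in the middle of that chain on both sides. The second cyano group, on the ring, is drawn alike on both sides, and we leave it alone.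

Let us fix our terms: here the level is B3LYP-D3(BJ)/def2-SVP in the gas phase, energies are told in electronic energy and a barrier is measured from the minimum at the reactant end of the path, save where something else is named. Likewise, bond orders are Wiberg bond orders in the IAO basis. The path has a single stage.

Now we walk along the path, with our eyes on Si2 and its two neighbours, C8 and N9. At 25% of the stretch of the path in which the bonds change, the electronic energy at B3LYP-D3(BJ)/def2-SVP in the gas phase is 44.9 kcal/mol above the minimum at the reactant end of the path, with Si2-N9 at 2.43 Å (bond order 0.10), Si2-C8 at 2.17 Å (0.54).

Where does the transition state lie? The transition state comes at 39% of the stretch of the path in which the bonds change.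

And how far have the bond changes come there? Judged by how far the bond changes have come at the transition state, 49% on average (under 40% early, over 60% late), the transition state is central; the per cent of the stretch says where it lies on the way, which is another measure.

How high is this saddle point? The calculation finds for it a barrier of 53.3 kcal/mol at B3LYP-D3(BJ)/def2-SVP in the gas phase, in electronic energy, above the minimum at the reactant end of the path. Beside it stands a barrier of 50.2 kcal/mol at ωB97M-V/def2-TZVP//B3LYP-D3(BJ)/def2-SVP in the gas phase, in electronic energy, above the minimum at the reactant end of the path.

Now back to Si2, with C8 and N9, on the far side of the saddle point. At 51% of the stretch of the path in which the bonds change, the electronic energy at B3LYP-D3(BJ)/def2-SVP in the gas phase is 47.8 kcal/mol above the minimum at the reactant end of the path, with Si2-N9 at 2.04 Å (bond order 0.46), Si2-C8 at 2.58 Å (0.11). At 51% of that stretch the path is not yet at its end: the energy there lies 40.4 kcal/mol above the minimum at the product end of the path. For the whole step we write down a 7.4 kcal/mol reaction energy at B3LYP-D3(BJ)/def2-SVP in the gas phase, in electronic energy, between the minima at the two ends of the path.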